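`C=CC[N+:6](=[CH2:4])[O-:9].O=C(C(F)(F)F)[CH:8]=[CH2:2]`

An allyl group sits on the nitrogen N6 of `C=CC[N+:6](=[CH2:4])[O-:9]`, and a trifluoroacetyl group sits on the alkene carbon C8 of `O=C(C(F)(F)F)[CH:8]=[CH2:2]`; the step as drawn is `C=CC[N+:6](=[CH2:4])[O-:9].O=C(C(F)(F)F)[CH:8]=[CH2:2]>>C=CC[N:6]1[CH2:4][CH2:2][C@H:8](C(=O)C(F)(F)F)[O:9]1`. The step drawn here, read from left to right, is a 1,3-dipolar cycloaddition of a nitrone to an alkene.

The nitrone has a three-atom unit that runs from the methylene carbon C4 through N6 to O9. C4 carries two hydrogens and no other substituent, N6 bears the formal positive charge, and O9 bears the formal negative charge. The allyl group is joined to N6 through its own methylene carbon, and its terminal alkene appears unchanged on both sides of the arrow.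

The second molecule is a vinyl ketone. Its double bond joins the methylene end C2 to C8, which carries one hydrogen and the carbonyl carbon of the ketone. That carbonyl carbon also bears the trifluoromethyl group, so the carbonyl group and the trifluoromethyl group stand one and two bonds away from C8, and both appear unchanged in the product as drawn.

Two bonds form in this step: C4 joins C2, and O9 joins C8. C4-N6 drops to a single bond, and C2-C8 drops to a single bond. N6-O9 is drawn as a single bond on both sides of the arrow. The product holds a new saturated five-membered ring made up of N6, C4, C2, C8 and O9, and it carries no formal charges; N6 keeps the allyl group, and C8, a stereocentre as drawn, bears O9, the trifluoroacetyl group and one hydrogen.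

Counted from the complex of the two partners: electronic energies, gas phase, geometries from B3LYP-D3(BJ)/def2-SVP throughout. The transition state computed for this step is the exo one. At B3LYP-D3(BJ)/def2-SVP the saddle point lies 2.5 kcal/mol below the separated molecules and above the complex to which they first bind, 12.6 kcal/mol below them: the barriers here count from that complex. The depth of the complex is no sharp number here: in a double-zeta basis close partners borrow each other's basis functions, and that lowers both the complex and the transition state by a few kcal/mol against the separated molecules. This step's barrier is 10.1 kcal/mol at B3LYP-D3(BJ)/def2-SVP and 10.9 kcal/mol at B3LYP-D3(BJ)/def2-TZVP: it moves by +0.8 kcal/mol. In its class, 386 steps computed alike, the same change comes to +2.5 kcal/mol in the median and to between +1.7 kcal/mol and +3.1 kcal/mol in eight of ten: this step lies under the lower end of that span. In eight of ten or more of these steps the class's median, added to the barrier at B3LYP-D3(BJ)/def2-SVP, gave the barrier at B3LYP-D3(BJ)/def2-TZVP to within 0.8 kcal/mol: on a next step of the class computed alike allow for that much. For this step the sum did not come within the allowance: 12.6 kcal/mol, 1.7 kcal/mol from its barrier at B3LYP-D3(BJ)/def2-TZVP; without the median added the miss is 0.8 kcal/mol; this step is one of the 386 steps counted.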